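`C[n:2]1[n:1][n:3][c:8](CC2CCCC2)[n:4]1>>C[N-:2][N+:4]#[C:8]CC1CCCC1.[N:1]#[N:3]`

`CCC(=O)C[c:8]1[n:3][n:1][n:2](C)[n:4]1>>CCC(=O)C[C:8]#[N+:4][N-:2]C.[N:3]#[N:1]`

As drawn, from left to right, either reaction is a loss of dinitrogen from a 2-substituted tetrazole to a nitrile imine.

Both the cyclopentyl member and the propanoyl member start from the same tetrazole ring, which has five atoms, four of them nitrogen and one carbon. Around this ring the atoms run N2, N1, N3, C8, N4 and back to N2, with a methyl group on N2 and a methylene carbon on C8. In both reactions two ring bonds break, C8-N3 and N2-N1, and no bond forms between atoms that were apart. The one change lies beyond the methylene carbon, which is bonded to C8 and takes part in neither broken bond. In the cyclopentyl member this carbon bears a cyclopentyl ring, attached through a ring carbon; in the propanoyl member it bears a propanoyl group, attached through its carbonyl carbon, with an ethyl group on that carbonyl carbon. The changed group stands one carbon away from C8, an atom that loses a bond. The products are a nitrile imine and dinitrogen. The nitrile imine has a triple bond C8-N4, a formal positive charge on N4 and a formal negative charge on N2, which keeps its methyl group and its link to N4. Dinitrogen consists of N1 and N3, with N1-N3 drawn as a triple bond.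

Both levels are asked on one set of geometries, optimised at B3LYP-D3(BJ)/def2-SVP; the numbers compared are electronic energies in the gas phase; a gap is called only where it is larger than 1.0 kcal/mol; for either member a barrier is the height above the reactant at its lowest located minimum. At B3LYP-D3(BJ)/def2-SVP one finds a barrier of 43.3 kcal/mol for the cyclopentyl member and of 44.2 kcal/mol for the propanoyl member: the two lie 0.9 kcal/mol apart, too close to call. At ωB97M-V/def2-TZVP the calculation gives 50.3 kcal/mol for the cyclopentyl member and 51.5 kcal/mol for the propanoyl member; between the two lies a gap of 1.2 kcal/mol, the cyclopentyl member being the lower. With the change of level the cyclopentyl member's barrier moves by +7.0 kcal/mol and the propanoyl member's by +7.3 kcal/mol; taken as the propanoyl member's barrier less the cyclopentyl member's, the gap is +0.9 kcal/mol at B3LYP-D3(BJ)/def2-SVP and +1.2 kcal/mol at ωB97M-V/def2-TZVP, a move of 0.3 kcal/mol. Over 46 counted pairs, made of 46 reactions of this class, the median size of a barrier's move is 7.6 kcal/mol, that of a gap's move 0.4 kcal/mol; 1.1 kcal/mol or less holds for eight of ten gaps; where the gap is called at B3LYP-D3(BJ)/def2-SVP, in 30 pairs, the order holds at ωB97M-V/def2-TZVP in 26, turns in none and is too close to call in 4; the count holds this pair too. Should a further pair of this class come up, the gap at ωB97M-V/def2-TZVP is usually found within 1.1 kcal/mol of the gap at B3LYP-D3(BJ)/def2-SVP; a single barrier is another matter: its median move, 7.6 kcal/mol, is at least twice the gap's, 0.4 kcal/mol; how true either level is lies outside these numbers. This pair's gap moves by 0.3 kcal/mol, within the 1.1 kcal/mol that eight of ten keep; at B3LYP-D3(BJ)/def2-SVP the two are too close to call; at ωB97M-V/def2-TZVP the cyclopentyl member has the lower barrier.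

How often such an estimate holds was counted on some computed cases of the class; for further cases it may hold less often.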